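Read the groups on the reacting atoms straight off the drawing: `C[CH2:8][C@H:2](C=O)[O:5][C:9](C)=[O:4]>>C/[CH:8]=[CH:2]/C=O.C[C:9](=[O:5])[OH:4]`. The step drawn here, read from left to right, is an ester pyrolysis (syn elimination of an acid from a carboxylic or carbonic ester).

On the left stands one molecule, the ester `C[CH2:8][C@H:2](C=O)[O:5][C:9](C)=[O:4]`. On the right stand two, the unsaturated aldehyde `C/[CH:8]=[CH:2]/C=O` and acetic acid `C[C:9](=[O:5])[OH:4]`. As a synthetic chemist, I look at C2 and its neighbours. C2 carries four things: a hydrogen, an aldehyde group, the ester oxygen O5 and C8. The aldehyde group therefore sits directly on a reacting carbon, and it is still there on the same carbon in the product. C8 is the methylene carbon of an ethyl chain. It carries H8, a second hydrogen and a methyl group, and it is bonded to C2. O5 links C2 to C9. C9 is the carbonyl carbon of the ester group: it carries a methyl group, the single bond to O5 and the double bond to O4. C2 is drawn as a stereocentre, and in the aldehyde product it is one of the two carbons of a carbon-carbon double bond, so that stereocentre is gone.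

Now the bookkeeping of the step. One bond forms: H8-O4, which puts the hydrogen from C8 onto the carbonyl oxygen of the ester group. Two bonds break: H8-C8 and C2-O5. The other three bonds change their order. C8-C2 rises to a double bond, which gives the aldehyde product its alkene. O5-C9 rises to a double bond, and C9-O4 drops to a single bond. The two oxygens on C9 thus trade places in the drawing: O4 starts as the carbonyl oxygen and ends as the hydroxyl oxygen of the acid, carrying the former H8, while O5 starts as the link to C2 and ends as the carbonyl oxygen of the acid. The aldehyde group and both methyl groups stay as drawn on both sides of the arrow.

Walk round the atoms that take part: H8 on C8, C8 to C2, C2 to O5, O5 to C9, C9 to O4, and O4 reaching to H8. At the saddle point these reacting atoms form a ring of six atoms.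

Energies are electronic, at B3LYP-D3(BJ)/def2-SVP in the gas phase, counted from the minimum at the reactant end of the path; how far a bond has come means the share made of its change in Wiberg bond order between the path's two ends. The barrier comes to 47.6 kcal/mol, the reaction energy to +8.2 kcal/mol. The saddle point has H8-O4 at 1.36 Å (bond order 0.32), H8-C8 at 1.28 Å (bond order 0.49) and C2-O5 at 2.02 Å (bond order 0.35). The 208 steps of its class, computed alike, have a median of 53% for how far the three forming and breaking bonds have come at the saddle point, and eight of ten lie between 50% and 55%; here it is 50% on the mean: this step lies at the lower edge of that span, within a point of its end. Cut in two at their median reaction energy, +8.8 kcal/mol, these steps stand so: the less uphill half has its saddle points at a median of 52%, the other half at 53%: within a point of each other: in this class the two halves do not part; this step is of the less uphill half. Beside two other classes computed alike, from the most downhill on, each with its median reaction energy and the median of how far the bonds have come at its saddle points: a Diels-Alder reaction, 3,898 steps: -35.0 kcal/mol, 35%; a 1,3-dipolar cycloaddition of a sulfine (a thiocarbonyl oxide) to an alkene, 450 steps: -32.0 kcal/mol, 37%; this step's class, 208 steps: +8.8 kcal/mol, 53%. On a next step of this step's class allow for 3 points to either side of the class's median: eight of ten or more of its steps lie within that. At the more reliable ωB97M-V/def2-TZVP the median reaction energy for the 1,3-dipolar cycloaddition of a sulfine to an alkene would be about -28 kcal/mol in place of -32.0 kcal/mol.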